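`n1ccnc([C:2](=[O:8])[N:9]2[C@H:10]([CH2:4][N:7]([CH3:6])[CH2:1][CH2:5]2)[c:3]2[nH]c(=O)c(c(n2)C(=O)NCc2ccc(F)cc2)O)c1`

Every atom keeps its bonded partners across this step, C10 keeps its configuration, and one drawing serves both ends: `n1ccnc([C:2](=[O:8])[N:9]2[C@H:10]([CH2:4][N:7]([CH3:6])[CH2:1][CH2:5]2)[c:3]2[nH]c(=O)c(c(n2)C(=O)NCc2ccc(F)cc2)O)c1`. The moving part is the ring C1-C5-N9-C10-C4-N7, with a methyl group on N7, an acyl group on N9 through C2, which also bears O8 and a pyrazine ring, and a heteroaromatic ring on C10 through C3. The motion is a piperazine ring leaving its chair. The fluorobenzyl amide arm hangs from the far side of the heteroaromatic ring. The source of energies and structures is a neural network potential, OrbMol v2. C3 on C10 is equatorial and C6 on N7 is equatorial in the starting chair. A chair lies at the start and a boat-like form at the end.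

The forecaster, working from the drawing alone, judged the chair somewhat easier to distort than that of cyclohexane, given the flattened amide nitrogen N9 and the shorter carbon–nitrogen bonds in the ring. Attention then turned to C10, directly beside the acylated nitrogen, where the equatorial heteroaromatic ring seemed to lie almost in the amide plane and to clash with O8 or with the pyrazine ring on C2. Leaving the chair, the forecaster argued, turned that substituent out of the amide plane and released some of the clash, which ought to bring down both the barrier and the final energy against a plain ring. A hydrogen bond from the hydrogen on the ring nitrogen beside C3 to O8 seemed a possible offset, though the forecaster supposed that the flexible side group could keep this contact in the twist-boat, and that the same hydrogen might even reach N7 across the ring. The methyl on N7 looked able to stay pseudo-equatorial at little cost, the amide was taken to stay conjugated throughout, and the distant fluorobenzyl arm was judged a spectator. The forecast settled on a barrier a little below normal and a twist-boat lying above the start.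

The calculation then followed the ring along the path. At the transition state the ring's puckering amplitude comes to 0.61 Å; it is 0.55 Å in the chair and 0.74 Å in the boat-like form. The angle sum at N7 goes from about 330° in the chair to 330° at the saddle point and to about 335° in the boat-like form. At the transition state the twist about N9-C2 (zero when flat) comes to about 0°.

Barriers count from the starting minimum, in gas-phase electronic energy, unless said otherwise. The step requires a climb of 3.4 kcal/mol in electronic energy to the saddle point. A single initial conformer stands behind the barrier. For the barrier in electronic energy the guess came to 9.0 kcal/mol, 5.6 kcal/mol too high. Counted from the start, the final form is 1.2 kcal/mol higher in electronic energy. For end minus start in electronic energy the guess stood at 4.0 kcal/mol, 2.8 kcal/mol too high. The profile adds 2.2 kcal/mol in electronic energy for the reverse step. The potential imitates ωB97M-V/def2-TZVPD. Thermal corrections give a barrier of 3.5 kcal/mol in free energy at 298 K, Grimme's treatment of low modes. The free energy of the step at 298 K comes to 1.2 kcal/mol. The inverted chair lies beyond this step and was not computed.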